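Notes to self on a forecast made blind. What the forecaster could see: the two drawn structures, the list of bonds that change, and what was asked. What it could not see: any length, bond order, charge or energy from the calculation.

The reactant is `C[CH2:2][C:6](=O)[C:7](N)=[C:4]=N` and the product is `[H]/N=[C:4](/[C:7](N)=[C:6]=O)[CH2:2]C`. Reading the drawings: C2 is the methylene carbon of the ethyl group. In the reactant it sits on the carbonyl carbon C6. In the product it sits on C4, which bears the imine nitrogen. So C2-C6 breaks and C2-C4 forms. C7 carries the amino group and links C6 to C4 on both sides. The four atoms C2, C6, C7 and C4 make up the ring of the transition state.

Now the forecast. The forecaster reasoned that a saturated carbon migrates poorly, because it has no lone pair or pi system of its own to bridge two centres. It expected the migrating carbon to hang between both centres on two long, weak partial bonds. The forecaster thought the amino group would help somewhat by pushing electron density into the backbone. Even with that help, the barrier was expected to be high. On the energy balance, the forecaster argued that trading a ketone for a ketene should cost energy, while trading the ketenimine for a simple imine should pay some back. It reasoned that the two would roughly cancel, so the transition state should be central. The two partial bonds were expected to be close in length, with the forming one guessed a little longer than the breaking one.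

The RGD1 data set reports no path followed from this saddle point at a DFT level; it assigned the saddle point to this reaction with a trained classifier. The saddle point and the energies are the set's: electronic energies at B3LYP-D3/TZVP in the gas phase, each side as the set optimised it. Ours, at B3LYP-D3(BJ)/def2-SVP on the set's geometries, are the bond orders (Wiberg, IAO basis) and the IAO charges.

For the geometry of the four-membered ring, the calculation gives 2.07 Å for C2-C4 and 2.02 Å for C2-C6 at the transition state. The matching bond orders are a C2-C4 bond order of 0.39 and a C2-C6 bond order of 0.42. Along the backbone the calculation gives a C6-C7 bond order of 1.31 and a C7-C4 bond order of 1.24. On how far the pair has changed: the two forming and breaking bonds have made 48% of their change in bond order on average.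

Then the energies. The calculation gives a 54.6 kcal/mol barrier above the reactant. The balance between the two sides is a -0.4 kcal/mol reaction energy. For the back reaction the calculation gives a reverse barrier above the product that comes to 55.0 kcal/mol.

Verdicts, item by item. On the forming bond: the blind forecast of 2.15 Å for C2-C4 at the transition state is 0.08 Å longer than the calculated value and counts as a hit. On the breaking bond: the forecast of 2.08 Å for C2-C6 is 0.06 Å longer than the calculated value and counts as a hit. On the position of the transition state: the blind forecast that the transition state would be central holds: this is a central transition state. On the barrier: the blind forecast of 45.0 kcal/mol for the barrier lies 9.6 kcal/mol under the calculated value.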